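Which groups sit on the reacting atoms of this aminimide, and which bonds change between its two sides?

Let us read the groups straight off the drawing: `COC(=O)C[CH2:7][C:4](=[O:1])[N-:8][N+:3](C)(C)C>>COC(=O)C[CH2:7][N:8]=[C:4]=[O:1].C[N:3](C)C`. The step drawn here, read from left to right, is a Curtius-type rearrangement of an N-acyl aminimide, the carbon group passing from the acyl carbon to nitrogen as the tertiary amine leaves.

Take the left side, which is a single molecule, `COC(=O)C[CH2:7][C:4](=[O:1])[N-:8][N+:3](C)(C)C`. C4 is the acyl carbon, and it carries the doubly bonded O1, the methylene carbon C7 and the nitrogen N8. N8 bears a formal negative charge and has two neighbours, C4 and N3. N3 bears a formal positive charge and carries three methyl groups. Beyond C7 the chain has one further methylene carbon and then ends in a methyl ester group.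

Now the right side, which has two molecules. The first, `COC(=O)C[CH2:7][N:8]=[C:4]=[O:1]`, is an isocyanate: the chain from the methyl ester group ends at C7, C7 is joined to N8, and N8 is joined to C4, which carries O1. The second, `C[N:3](C)C`, is trimethylamine, with N3 neutral and still holding its three methyl groups. Neither molecule on this side carries a formal charge.

Next, compare the two sides bond by bond. C7-N8 is the new bond. C7-C4 breaks, and N8-N3 breaks. C4-N8 rises to a double bond.

The comparison is of electronic energies in the gas phase; one set of geometries, optimised at B3LYP-D3(BJ)/def2-SVP, serves both levels; each reaction energy is taken between the separate, relaxed molecules of the two sides. For this step the calculation gives a reaction energy of -23.9 kcal/mol at B3LYP/def2-SVP and of -15.1 kcal/mol at B3LYP-D3(BJ)/def2-SVP: a shift of +8.8 kcal/mol. For this class (33 counted steps), the median shift is +7.6 kcal/mol and eight of ten fall between +7.3 kcal/mol and +8.0 kcal/mol; this step, one of those counted, lies over that span. For a further step in this class, add 7.6 kcal/mol to its reaction energy at B3LYP/def2-SVP to estimate the one at B3LYP-D3(BJ)/def2-SVP, give or take 0.4 kcal/mol, that span's farthest reach from its median; the margin tells how well the one level can stand in for the other in this class, not how accurate either is. Applied to this step, the rule turns -23.9 kcal/mol into -16.3 kcal/mol (plus 7.6 kcal/mol); the calculation at B3LYP-D3(BJ)/def2-SVP has -15.1 kcal/mol, a gap of 1.2 kcal/mol, outside the margin; if the 7.6 kcal/mol is left out, the gap comes to 8.8 kcal/mol.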